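Which bonds differ between the two sides of `[CH:1]#[N+:6][S-:8].N#CCOC(=O)[CH:9]=[CH2:4]>>N#CCOC(=O)[C@@H:9]1[CH:1]=[N:6][S:8][CH2:4]1`, and what stands at the reacting atoms?

On the alkene, C9 carries an ester group whose alcohol part is a cyanomethyl chain, and C4 is a methylene end. On the other molecule, the chain runs C1, N6, S8: C1 carries one hydrogen, N6 has a formal positive charge and S8, at the end of the chain, has a formal negative charge. The step drawn here, read from left to right, is a 1,3-dipolar cycloaddition of a nitrile sulfide to an alkene.

The left side holds two separate molecules; the right side holds one neutral molecule with a ring of five atoms: C9, C1, N6, S8 and C4. Two bonds form. C1-C9 is a new bond, joining the hydrogen-bearing carbon of the nitrile sulfide to the alkene carbon that carries the ester group. S8-C4 is a new bond, joining the sulfur end to the methylene end. No pair of atoms bonded on the left side is parted on the right side. C9-C4 drops to a single bond. C1-N6 is drawn triple on the left side and double on the right side. The formal charges on N6 and S8 are gone from the product. C9 is a stereocentre in the product, drawn with a defined configuration, and C4 is a ring methylene.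

The geometries, the harmonic frequencies and the energies all come from one level, B3LYP-D3(BJ)/def2-SVP in the gas phase; in this class two molecules become one; both reaction energies are differences between the separate, relaxed molecules of the two sides, product side less reactant side; free energies are for ideal gases at 298.15 K, each species at 1 atm. For this step the calculation gives a reaction energy of -44.0 kcal/mol in electronic energy and of -28.3 kcal/mol in free energy: its correction is +15.7 kcal/mol. The entropy term alone comes to +12.6 kcal/mol: the product is one molecule where two moved and turned freely, and that motion is now vibration; the remaining +3.1 kcal/mol of the correction comes from zero-point energy and thermal enthalpy. Taking every class together, over 22,021 computed steps in which two molecules become one, none larger than 28 non-hydrogen atoms, the corrections centre on a median of +18.1 kcal/mol, with four in five between +16.1 kcal/mol and +19.7 kcal/mol; so a step of no known class is estimated by its electronic reaction energy plus 18.1 kcal/mol, with 2.0 kcal/mol as the margin. That margin comes from the classes counted, most of them cycloadditions, and does not hold for every class: many steps that join two molecules add only about 15 kcal/mol. Set apart as this class, 792 counted steps show a median correction of +17.5 kcal/mol, with +16.2 kcal/mol to +18.8 kcal/mol for four in five; this step lies under that range. To estimate the reaction energy in free energy of a further step of this class, add 17.5 kcal/mol to its electronic reaction energy and allow 1.3 kcal/mol, that range's farthest reach from its median; a margin here is on the correction alone, not on the reaction energy's own accuracy. For this step the count of molecules alone leads to -25.9 kcal/mol, the calculation to -28.3 kcal/mol: a gap of 2.4 kcal/mol, outside the count's margin of 2.0 kcal/mol. By the class's median, -44.0 kcal/mol plus 17.5 kcal/mol, the estimate for this step is -26.5 kcal/mol: a gap of 1.8 kcal/mol to the computed -28.3 kcal/mol, outside the class's margin of 1.3 kcal/mol; on this step the class's rule is the closer of the two. For steps much like this one the more reliable ωB97M-V/def2-TZVP puts the electronic reaction energy about 7 kcal/mol lower than B3LYP-D3(BJ)/def2-SVP does, which would make it about -51 kcal/mol for this step.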